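`COC/[N:3]=[CH:5]/[CH:1]=[CH:2]\[CH3:7]`

The question asks how high the barrier of this step stands and what number each kind of energy assigns to it. Read the structure first. The nitrogen N3 carries a methoxymethyl group and is double-bonded to C5. C5 is singly bonded to C1, C1 is double-bonded to C2, and C2 carries the methyl carbon C7, which holds H7 among its three hydrogens. The step as drawn is `COC/[N:3]=[CH:5]/[CH:1]=[CH:2]\[CH3:7]>>COC[NH:3]/[CH:5]=[CH:1]\[CH:2]=[CH2:7]`. As drawn, from left to right, this step is a [1,5] sigmatropic shift of hydrogen from a methyl group, cis to the imine carbon and facing the lone pair of nitrogen, to the nitrogen of a 1-azadiene, giving a dienamine. Reading across the arrow, H7-N3 forms and H7-C7 breaks. C7-C2 rises to a double bond, C1-C5 rises to a double bond, C2-C1 drops to a single bond and C5-N3 drops to a single bond. The methyl carbon ends as a methylene end, and N3 ends with the methoxymethyl group, the former H7 and C5 as its three neighbours.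

How high is the saddle point between these two structures? Which number belongs to which kind of energy, and in which direction does each move from one kind to the next take it? As a convention, unless the sentence names something else, read every energy as electronic energy at ωB97M-V/def2-TZVP on geometries from B3LYP-D3(BJ)/def2-SVP in the gas phase and every barrier as measured from the reactant at its lowest located minimum. The starting point is the bare electronic energy, and the step has a barrier of 30.2 kcal/mol in electronic energy above the reactant at its lowest located minimum at ωB97M-V/def2-TZVP//B3LYP-D3(BJ)/def2-SVP in the gas phase. Zero-point energy is the first correction, and with it the step has a barrier of 27.5 kcal/mol in electronic energy with zero-point energy above the reactant at its lowest located minimum at ωB97M-V/def2-TZVP//B3LYP-D3(BJ)/def2-SVP in the gas phase. At B3LYP-D3(BJ)/def2-SVP in the gas phase, electronic energy with zero-point energy in place of electronic energy lowers the barrier, counted from the reactant at its lowest located minimum, by 2.7 kcal/mol. Enthalpy comes next, and here the step has a barrier of 26.8 kcal/mol in enthalpy above the reactant at its lowest located minimum at ωB97M-V/def2-TZVP//B3LYP-D3(BJ)/def2-SVP in the gas phase. At B3LYP-D3(BJ)/def2-SVP in the gas phase, enthalpy in place of electronic energy lowers the barrier, counted from the reactant at its lowest located minimum, by 3.4 kcal/mol. Free energy is the next kind; in its harmonic form the step has a barrier of 28.3 kcal/mol in free energy (harmonic, 1 atm) above the reactant at its lowest located minimum at ωB97M-V/def2-TZVP//B3LYP-D3(BJ)/def2-SVP in the gas phase. At B3LYP-D3(BJ)/def2-SVP in the gas phase, free energy (harmonic, 1 atm) in place of electronic energy lowers the barrier, counted from the reactant at its lowest located minimum, by 1.9 kcal/mol. What happens once the low modes are treated apart? The step then has a barrier of 28.4 kcal/mol in free energy (low modes after Grimme, 1 atm) above the reactant at its lowest located minimum at ωB97M-V/def2-TZVP//B3LYP-D3(BJ)/def2-SVP in the gas phase. At B3LYP-D3(BJ)/def2-SVP in the gas phase, free energy (low modes after Grimme, 1 atm) in place of electronic energy lowers the barrier, counted from the reactant at its lowest located minimum, by 1.8 kcal/mol.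

A standard state is the reference to which a free energy is tied: for dissolved species a fixed concentration, for a gas a fixed pressure. How does the barrier respond to that reference? In the harmonic form the step has a barrier of 28.3 kcal/mol in free energy (harmonic, 1 M) above the reactant at its lowest located minimum at ωB97M-V/def2-TZVP//B3LYP-D3(BJ)/def2-SVP in the gas phase. With the low modes after Grimme the step has a barrier of 28.4 kcal/mol in free energy (low modes after Grimme, 1 M) above the reactant at its lowest located minimum at ωB97M-V/def2-TZVP//B3LYP-D3(BJ)/def2-SVP in the gas phase.

Now for where the step leads. The path has a reaction energy of 0.0 kcal/mol in electronic energy between the minima at the two ends of the path at B3LYP-D3(BJ)/def2-SVP in the gas phase. The step has a reaction energy of 0.1 kcal/mol in electronic energy between the minima at the two ends of the path at ωB97M-V/def2-TZVP//B3LYP-D3(BJ)/def2-SVP in the gas phase.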